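In `Fc1cccc([N:9]=[N+:5]=[N-:6])c1.C[C:3]#[C:1]c1ccoc1>>C[c:3]1[n:6][n:5][n:9](-c2cccc(F)c2)[c:1]1-c1ccoc1`, two bonds form: N9-C1 and N6-C3. Nothing is drawn as breaking outright. N9 is the azide nitrogen that carries the fluorophenyl ring, and N6 is the terminal nitrogen of the same azide. C1 is the alkyne carbon that carries the furan ring, and C3 is the alkyne carbon that carries the methyl group. N5 stands between N9 and N6 and keeps both of its neighbours. The ring drawn in the product has five atoms: C1, C3, N6, N5 and N9. C1-C3, drawn as a triple bond in the alkyne, and N5-N6 stay as bonds of that ring. On this ring, the fluorophenyl group on N9 stands next to the furan ring on C1, and the methyl group on C3 stands next to N6. As drawn, from left to right, this step is a 1,3-dipolar cycloaddition of an azide to an alkyne.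

The saddle point and the minima on both sides were optimised at B3LYP-D3(BJ)/def2-SVP, in gas phase. Every other level enters as a single point on those structures. How high is the saddle point above the two separated molecules at the geometry's own level? What does that number become at B3LYP/6-31G(d), and what at ωB97X-D/def2-TZVP? And what is the energy of the whole step, from the two molecules to the product, at each of the three? What follows is electronic energy at B3LYP-D3(BJ)/def2-SVP in the gas phase, with each barrier counted from the separated molecules, wherever nothing else is named.

Start with the shifts, taking the single-point levels one at a time. Going from B3LYP-D3(BJ)/def2-SVP to B3LYP/6-31G(d)//B3LYP-D3(BJ)/def2-SVP, in electronic energy in the gas phase, raises the barrier, counted from the separated molecules, by 7.5 kcal/mol. The other single-point level comes next, on the same structures. Going from B3LYP-D3(BJ)/def2-SVP to ωB97X-D/def2-TZVP//B3LYP-D3(BJ)/def2-SVP, in electronic energy in the gas phase, raises the barrier, counted from the separated molecules, by 8.3 kcal/mol.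

Now the barriers themselves, beginning with the geometry's own level. On the geometries optimised at B3LYP-D3(BJ)/def2-SVP, the saddle point's and those of the minima on both sides, the barrier in electronic energy above the separated molecules in the gas phase comes to 13.8 kcal/mol at B3LYP-D3(BJ)/def2-SVP, 21.3 kcal/mol at B3LYP/6-31G(d) and 22.1 kcal/mol at ωB97X-D/def2-TZVP.

The two sides of the drawn reaction remain. The calculation places the step at a reaction energy of -67.9 kcal/mol in electronic energy between the separate, relaxed molecules of the two sides at B3LYP-D3(BJ)/def2-SVP in the gas phase. The first single-point level assigns the same two sides a reaction energy of -60.6 kcal/mol in electronic energy between the separate, relaxed molecules of the two sides at B3LYP/6-31G(d)//B3LYP-D3(BJ)/def2-SVP in the gas phase. The second single-point level assigns them a reaction energy of -68.1 kcal/mol in electronic energy between the separate, relaxed molecules of the two sides at ωB97X-D/def2-TZVP//B3LYP-D3(BJ)/def2-SVP in the gas phase.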